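`C[CH:6]=[N+:4]=[N-:5].C/[CH:7]=[N:9]/C`

Student: My notes give several numbers for the barrier of one saddle point. Which one is the barrier?

Tutor: Look at the bonds to be made, C6-C7 and N5-N9, in the step as drawn: `C[CH:6]=[N+:4]=[N-:5].C/[CH:7]=[N:9]/C>>C[C@@H:6]1[N:4]=[N:5][N:9](C)[C@H:7]1C`. C6-C7 joins the diazo carbon to the imine carbon, and N5-N9 joins the terminal diazo nitrogen to the imine nitrogen. C6-N4 drops to a single bond, and C7-N9 drops to a single bond. The product is a five-membered ring of C6, N4, N5, N9 and C7. As drawn, from left to right, this step is a 1,3-dipolar cycloaddition of a diazo compound to an imine.

Two things stay open. How high does the saddle point stand, and in which kind of energy? From which starting point is that height counted? We need a convention to begin with. The level is ωB97M-V/def2-TZVP//B3LYP-D3(BJ)/def2-SVP in the gas phase and the energies are given in electronic energy, unless something else is named; a barrier is counted from the separated molecules. With that settled, the step has a barrier of 18.6 kcal/mol in electronic energy above the separated molecules at ωB97M-V/def2-TZVP//B3LYP-D3(BJ)/def2-SVP in the gas phase.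

Now take the kinds of energy one at a time, keeping the same saddle point in view. With zero-point energy added, the calculation shows a barrier of 20.5 kcal/mol in electronic energy with zero-point energy above the separated molecules at ωB97M-V/def2-TZVP//B3LYP-D3(BJ)/def2-SVP in the gas phase. Enthalpy comes next, with a barrier of 19.4 kcal/mol in enthalpy above the separated molecules at ωB97M-V/def2-TZVP//B3LYP-D3(BJ)/def2-SVP in the gas phase. The free energy of activation is the difference in Gibbs free energy between the transition state and the starting point, the quantity that enters the rate constant of transition-state theory. Here the step has a barrier of 33.2 kcal/mol in free energy (harmonic, 1 atm) above the separated molecules at ωB97M-V/def2-TZVP//B3LYP-D3(BJ)/def2-SVP in the gas phase. Treating the low modes after Grimme brings a barrier of 33.3 kcal/mol in free energy (low modes after Grimme, 1 atm) above the separated molecules at ωB97M-V/def2-TZVP//B3LYP-D3(BJ)/def2-SVP in the gas phase. The standard state is the remaining setting, and there we reach a barrier of 31.4 kcal/mol in free energy (harmonic, 1 M) above the separated molecules at ωB97M-V/def2-TZVP//B3LYP-D3(BJ)/def2-SVP in the gas phase.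

From where else can the count start? The other zero is the complex of the two partners, the minimum at the reactant end of the path. Counted from there, the step has a barrier of 21.1 kcal/mol in electronic energy above the complex of the two partners at ωB97M-V/def2-TZVP//B3LYP-D3(BJ)/def2-SVP in the gas phase. The same zero gives a barrier of 26.5 kcal/mol in free energy (harmonic, 1 M) above the complex of the two partners at ωB97M-V/def2-TZVP//B3LYP-D3(BJ)/def2-SVP in the gas phase.

How far apart do the two zeros lie? Counted from the complex of the two partners the barrier in electronic energy at B3LYP-D3(BJ)/def2-SVP in the gas phase is 3.7 kcal/mol higher than counted from the separated molecules. The depth of the complex is no sharp number here: in a double-zeta basis close partners borrow each other's basis functions, and that lowers both the complex and the transition state by a few kcal/mol against the separated molecules.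

Where does the step lead? It ends at the five-membered ring. The step has a reaction energy in electronic energy between the minima at the two ends of the path at B3LYP-D3(BJ)/def2-SVP in the gas phase that comes to -24.7 kcal/mol. The path shows a reaction energy in electronic energy between the minima at the two ends of the path at ωB97M-V/def2-TZVP//B3LYP-D3(BJ)/def2-SVP in the gas phase that comes to -28.7 kcal/mol.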